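`CCO[C:8](=[O:3])[C@H:5](C)[Si:4](C)(C)C>>CCO/[C:8]([O:3][Si:4](C)(C)C)=[CH:5]\C` and `C[C@H:5]([C:8](CC#N)=[O:3])[Si:4](C)(C)C>>C/[CH:5]=[C:8](\CC#N)[O:3][Si:4](C)(C)C`.

The pair shown is made of two reactions of a single class: from left to right as drawn, a 1,3-shift of a silyl group from carbon to oxygen each time.

The single change between the two structures is the group on C8: an ethoxy group in the ethoxy member, a cyanomethyl group in the cyanomethyl member. Left-hand sides first: the ethoxy member starts as an ester, the cyanomethyl member as a ketone. In each, C8 is the carbonyl carbon, O3 is its oxygen, and the neighbouring C5 carries a methyl group, a hydrogen and a trimethylsilyl group whose silicon is Si4. Right-hand sides: the ethoxy member ends as a silyl ketene acetal, the cyanomethyl member as a silyl enol ether. Bond changes, same for both: the Si4-O3 bond forms and the Si4-C5 bond breaks; C8-O3 drops to a single bond and C5-C8 rises to a double bond. Position of the changed group: on C8 on both sides of each reaction, directly on an atom whose bonds change. The ethoxy group is joined to C8 through its oxygen, the cyanomethyl group through its methylene carbon, which carries the cyano group.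

What is compared throughout is the electronic reaction energy at B3LYP-D3(BJ)/def2-SVP; lower means further towards the negative; at 1.0 kcal/mol or less apart, two reaction energies are too close to call; structures are not part of the comparison: reactants and products are the gas-phase ones in both media; either member's reaction energy is a difference between the reactant and the product, each at its lowest located minimum: right-hand side less left-hand side.

For the reaction energy in the gas phase the calculation returns 6.1 kcal/mol for the ethoxy member and -9.4 kcal/mol for the cyanomethyl member; the cyanomethyl member's reaction energy is the lower of the two, by 15.5 kcal/mol.

In a conductor-like polarizable continuum model of toluene the reaction energy of the ethoxy member is 6.6 kcal/mol and that of the cyanomethyl member -8.6 kcal/mol; the difference comes to 15.2 kcal/mol, and the lower value belongs to the cyanomethyl member.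

The difference, the cyanomethyl member's reaction energy less the ethoxy member's, is itself a reaction energy: that of a formal exchange, the cyanomethyl member's reaction run forwards and the ethoxy member's run backwards.

Putting the conductor-like model of toluene in place of the gas phase shifts the ethoxy member's reaction energy by +0.5 kcal/mol and the cyanomethyl member's by +0.8 kcal/mol; the difference was -15.5 kcal/mol and becomes -15.2 kcal/mol: a change of 0.3 kcal/mol.

From 185 reactions of this class 196 pairs were formed and counted: by size, reaction energies shift by 1.0 kcal/mol in the median and differences change by 0.2 kcal/mol; eight in ten differences change by no more than 0.4 kcal/mol; a lower member is named in the gas phase in 145 pairs; in the conductor-like model of toluene that member stays lower in 143, gives way in none, and the call is too close in 2; this pair is part of that count.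

Given a further pair from this class, take the difference in the conductor-like model of toluene to be its value in the gas phase: within 0.4 kcal/mol of that value eight times out of ten; the ranking is kept in 143 of 145 ranked pairs; for a single reaction energy the median shift is 1.0 kcal/mol, two times the difference's 0.2 kcal/mol or more; whether the continuum model is right in itself, these counts do not say.

Carried over unchanged, this pair's difference would be off by 0.3 kcal/mol, within the 0.4 kcal/mol allowed; and the cyanomethyl member keeps the lower reaction energy from the gas phase to the conductor-like model of toluene.

How often such an estimate holds was counted on some computed cases of the class; for further cases it may hold less often.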